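Look at the reactant, `O=[C:9]([CH3:7])[CH2:5]CO`, and ask what sits at the reacting atoms. C9 is the carbonyl carbon of a ketone. On one side of it stands C7, a methyl carbon that carries H7; on the other stands C5, a methylene carbon, and beyond C5 lies a further methylene carbon with a hydroxyl group. The whole reaction as drawn is `O=[C:9]([CH3:7])[CH2:5]CO>>O=[C:9]=[CH2:7].OC[CH3:5]`. In this step, as in every member of its class, a carbon-hydrogen bond forms, a carbon-carbon bond breaks, a carbon-hydrogen bond breaks and a carbon-carbon single bond becomes a double bond; the members are steps that start from one molecule, all from two public data sets and recomputed here. The class takes in which changing bonds share an atom and leaves out all else in a structure; in size the members go up to 10 non-hydrogen atoms. What is the starting molecule, then? It is a hydroxy ketone, one open chain of four carbons. What happens to H7? It moves from C7 to C5: the C7-H7 bond breaks and the C5-H7 bond forms. The C9-C5 bond breaks too, and that cuts the chain in two. The C7-C9 bond rises to a double bond. At the saddle point, C5, H7, C7 and C9 make up a ring of four atoms. And what comes out? One molecule is ketene, `[CH2:7]=[C:9]=O`, where C9 now bears two double bonds. The other is ethanol, `[CH3:5]CO`, where C5 is now a methyl carbon. Both barriers are electronic energies in the gas phase, counted from the minimum at the reactant end of the path, on geometries from B3LYP-D3(BJ)/def2-SVP. From B3LYP-D3(BJ)/def2-SVP to ωB97M-V/def2-TZVP this step's barrier goes from 88.4 kcal/mol to 90.0 kcal/mol: by +1.6 kcal/mol. For that change the class's median is +2.7 kcal/mol over 309 steps computed alike; eight of ten lie between +0.1 kcal/mol and +5.4 kcal/mol; this step lies inside that span. For a next step of this class computed alike, add the class's median to its barrier at B3LYP-D3(BJ)/def2-SVP and allow 2.7 kcal/mol either way for the barrier at ωB97M-V/def2-TZVP: of the steps counted, eight of ten or more bear that out. Taken as it is, this step's barrier at B3LYP-D3(BJ)/def2-SVP misses the one at ωB97M-V/def2-TZVP by 1.6 kcal/mol; once the median is added the distance is 1.1 kcal/mol (the sum: 91.1 kcal/mol): within the allowance. This step is itself among the 309 steps counted.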